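Reactant end of the path, where nothing has started to change yet: two molecules, no bond between them. The whole step as drawn is `[CH:7]#[N+:8][CH2-:9].C[C:1](C)=[CH:4]C=O>>C[C:1]1(C)[CH2:9][N:8]=[CH:7][C@H:4]1C=O`.

As drawn, from left to right, this step is a 1,3-dipolar cycloaddition of a nitrile ylide to an alkene.

Taking the partners one at a time. The nitrile ylide is `[CH:7]#[N+:8][CH2-:9]`, a chain of three heavy atoms: C7, N8, C9. C7 is a terminal carbon carrying one hydrogen, and it is drawn with a triple bond to N8. N8 carries the formal plus charge. C9 is a methylene end carrying the formal minus charge. Hydrogen is the only substituent on either carbon end of this chain.

The alkene is `C[C:1](C)=[CH:4]C=O`. Its carbon-carbon double bond joins C1 and C4. C1 carries two methyl groups and no hydrogen. C4 carries one hydrogen and a formyl group, and the carbonyl carbon of that group is bonded directly to C4. One single bond therefore separates the carbon-carbon double bond from the carbon-oxygen double bond.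

Now the changes, reading across the arrow. C7-C4 forms, joining the terminal carbon of the ylide to the alkene carbon with the formyl group. C9-C1 forms, joining the methylene end to the alkene carbon with the two methyl groups. Those are the two new bonds, and nothing is marked as breaking. C4-C1 drops to a single bond. Every atom of both partners ends up in one molecule.

The product is `C[C:1]1(C)[CH2:9][N:8]=[CH:7][C@H:4]1C=O`, and it has a five-membered ring. Going round it: C1, C9, N8, C7, C4, and back to C1. N8 is drawn neutral, with a double bond to C7, and C7 still carries its one hydrogen. C9 is now a ring methylene. C1 sits between C9 and C4 and keeps both methyl groups. C4 keeps its hydrogen and its formyl group, and it is drawn as a stereocentre. The methyl groups and the formyl group stay outside the ring, and the carbon-oxygen double bond is drawn the same on both sides of the arrow.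

How far a bond has come means the share that it has made of its change in Wiberg bond order between the path's two ends; energies are electronic, at B3LYP-D3(BJ)/def2-SVP, in the gas phase, counted from the complex of the two partners.

The step has a barrier of 9.1 kcal/mol and a reaction energy of -55.0 kcal/mol.

At the saddle point C7-C4 measures 2.52 Å (bond order 0.18) and C9-C1 measures 2.31 Å (bond order 0.30).

At the saddle point the two forming bonds have come 25% of their way on the mean; its class, 166 steps computed alike, has a median of 23%, with eight of ten from 17% to 27%: this step lies inside that span.

Up to a reaction energy of -61.9 kcal/mol, their median, these steps make up the more downhill half, with saddle points at a median of 22%; the other half at 24%: in this class the bonds have come less far at the saddle points of the more downhill steps; this step is of the less downhill half.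

Beside two other classes computed alike, from the most downhill on, each with its median reaction energy and the median of how far the bonds have come at its saddle points: this step's own class, 166 steps: -61.9 kcal/mol, 23%; 68 steps of the kind a [2+2] cycloaddition of two ketenes to a cyclobutane-1,3-dione: -27.8 kcal/mol, 39%; 409 steps of the kind a retro-hetero-Diels-Alder loss of carbon dioxide from a 3,6-dihydro-2-pyranone to a diene: -0.4 kcal/mol, 53%.

In this step's class the bonds have come within 6 points of the class's median in eight of ten or more of the steps: so much to allow for on a next step of the class; less far the more downhill that next step is. B3LYP-D3(BJ)/def2-SVP puts this step's reaction energy too high: on the same geometries ωB97M-V/def2-TZVP gives -64.2 kcal/mol. At ωB97M-V/def2-TZVP the median reaction energy for this step's class would be about -70 kcal/mol in place of -61.9 kcal/mol.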